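A tert-butyl group on one reacting carbon and a chlorine atom on another are the substituents in the reaction as drawn: `CC(C)(C)[CH:5]=[C:1]=O.O=[C:3]=[CH:8]Cl>>CC(C)(C)[C@H:5]1[C:1](=O)[C@H:8](Cl)[C:3]1=O`. As drawn, from left to right, this step is a [2+2] cycloaddition of two ketenes to a cyclobutane-1,3-dione.

The molecule on the left, `CC(C)(C)[CH:5]=[C:1]=O`, is tert-butylketene. Its C5 carries the tert-butyl group and one hydrogen and is doubly bonded to C1. C1 carries oxygen as its other partner, also by a double bond, and has no substituent beyond that oxygen. The quaternary carbon of the tert-butyl group, with its three methyl groups, is attached directly to C5 and is itself no reacting atom. The second molecule, `O=[C:3]=[CH:8]Cl`, is chloroketene. Here C8 carries the chlorine atom and one hydrogen and is doubly bonded to C3, and C3 holds its oxygen by a second double bond. Each molecule therefore brings one carbon with a substituent, C5 or C8, and one carbon with oxygen, C1 or C3.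

Two bonds form, and each links a substituted carbon of one molecule to the oxygen-bearing carbon of the other. C5-C3 is the new bond between the carbon with the tert-butyl group and the oxygen-bearing carbon of chloroketene. C1-C8 is the new bond between the oxygen-bearing carbon of tert-butylketene and the carbon with chlorine. The carbon-carbon double bonds of the two ketenes are the bonds that change order: C5-C1 drops to a single bond, and C8-C3 drops to a single bond. The substituents remain on their carbons, and both carbon-oxygen double bonds remain. What is new in the product, `CC(C)(C)[C@H:5]1[C:1](=O)[C@H:8](Cl)[C:3]1=O`, is a four-membered carbon ring of C5, C1, C8 and C3, with the ketone carbons C1 and C3 non-adjacent and with C5 and C8 as stereocentres.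

In this class two molecules meet at the saddle point; level, geometries and harmonic frequencies: B3LYP-D3(BJ)/def2-SVP; ideal gases, 298.15 K, 1 atm each; barriers count from the separated molecules. The Gibbs free energy of activation is the electronic barrier plus the changes in zero-point energy and thermal enthalpy, plus the entropy term, which is minus the temperature times the change in entropy. This reaction's barrier: 6.1 kcal/mol in electronic energy, 20.6 kcal/mol in free energy; the correction is +14.5 kcal/mol. By itself the entropy term is +13.6 kcal/mol: two molecules that moved freely are one unit at the saddle point, and that motion is now vibration. Over 99 counted reactions of the class: a median of +13.8 kcal/mol, +12.9 kcal/mol to +14.7 kcal/mol for four in five; here it lies inside that range. Among these reactions a correction of +13.8 kcal/mol brought the electronic barrier to the one in free energy, within a margin of 0.9 kcal/mol, in at least four cases in five. For this reaction the sum is 19.9 kcal/mol, the computed barrier 20.6 kcal/mol: a gap of 0.7 kcal/mol, inside the margin.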